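The reactant, `C=[C:6](C)[CH:8]([OH:9])[C:3](C(C)C)=[O:2]`, carries four groups worth naming around its two reacting carbons. C8 bears a hydrogen, the hydroxyl group made of O9 and H9, and the isopropenyl group through C6. Its neighbour C3 is the ketone carbon, double-bonded to O2 and bearing an isopropyl group. Both channels hand the isopropenyl group across: C8-C6 breaks and C3-C6 forms. The fork lies at the oxygens. In channel 2, written `C=[C:6](C)[CH:8]([OH:9])[C:3](C(C)C)=[O:2]>>C=[C:6](C)[C:3](C(C)C)([OH:2])[CH:8]=[O:9]`, O9-H9 breaks and O2-H9 forms; C3-O2 drops to a single bond and C8-O9 rises to a double bond, and the product is an aldehyde next to a tertiary alcohol. The reacting atoms there form a ring of six. In channel 1, written `C=[C:6](C)[CH:8](O)[C:3](C(C)C)=[O:2]>>C=[C:6](C)[C:3]1(C(C)C)[O:2][CH:8]1O`, the hydroxyl group keeps its hydrogen, C8-O2 forms and C3-O2 drops to a single bond. The product `C=[C:6](C)[C:3]1(C(C)C)[O:2][CH:8]1O` holds a three-membered ring of C3, O2 and C8, and the reacting atoms form a ring of four.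

From the structures alone, the forecaster reasoned that the hydrogen shift of channel 2 should suit both oxygens. It reasoned that O2 would take up a proton readily as its double bond is consumed, and that O9 would give one up readily as it becomes a carbonyl oxygen. The forecaster thought the alkenyl group could bridge the two carbons comfortably. The product of channel 2 was expected to lie close to the reactant in energy. For channel 1 the forecaster argued that the oxygen would have to bend into a three-membered ring while the alkenyl group bridges, and that the product would lack a carbonyl group. The forecaster expected that this product would be costly to reach, and that its saddle point would have to stand above it. The forecaster judged that channel 2 would have the lower barrier.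

A convention is needed for what the saddle points show: the charges are IAO charges and the bond orders are of Wiberg's kind, in the IAO basis, at B3LYP-D3(BJ)/def2-SVP on the data set's geometries. For channel 2 the calculation finds that on average the four forming and breaking bonds stand at 60% of their change in bond order at the transition state of channel 2. Among its four bonds, O9-H9 and O2-H9 are about equally far along at the transition state of channel 2, and O9-H9 is further along than C8-C6 at the transition state of channel 2. Of the two carbon-carbon bonds, C8-C6 is further along than C3-C6 at the transition state of channel 2. For channel 1 the calculation finds that on average the three forming and breaking bonds stand at 58% of their change in bond order at the transition state of channel 1. There C3-C6 is further along than C8-O2 at the transition state of channel 1, and at the transition state of channel 1, C8-O2 is less advanced than C8-C6. Side by side, the synchronicity at the transition state of channel 1, 0.68, is smaller than that at the transition state of channel 2, 0.79, and the transition state is central in both channels.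

On the energies: unless something else is named, an energy here is an electronic energy at B3LYP-D3/TZVP in the gas phase, and a barrier is counted from the reactant as the data set optimised it on its own. The energies are the RGD1 data set's own, at B3LYP-D3/TZVP; the set assigned each saddle point to its reaction with a trained classifier and reports no path followed from any of them at a DFT level; bond orders and charges are ours, at B3LYP-D3(BJ)/def2-SVP on the data set's geometries. On the two product sides the calculation gives that the reaction energy in electronic energy at B3LYP-D3/TZVP in the gas phase (between the molecules of the two sides, each as the data set optimised it on its own) on channel 2, 8.7 kcal/mol, is lower than that on channel 1, 24.6 kcal/mol. On which barrier stands where: the blind forecast that channel 2 would have the lower barrier holds: the barrier in electronic energy at B3LYP-D3/TZVP in the gas phase (above the reactant as the data set optimised it on its own) on channel 2, 49.5 kcal/mol, is lower than that on channel 1, 69.8 kcal/mol. The calculation gives the difference directly: the barrier in electronic energy at B3LYP-D3/TZVP in the gas phase (above the reactant as the data set optimised it on its own) of channel 2 lies 20.3 kcal/mol below that of channel 1. On the size of that gap: the blind forecast of 18.0 kcal/mol for the gap by which channel 2 would lie below the other, both barriers taken in electronic energy at B3LYP-D3/TZVP in the gas phase (above the reactant as the data set optimised it on its own), came out 2.3 kcal/mol too small. Within these limits, channel 2 is favoured over channel 1, of the channels that the data set holds from this reactant.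

The charges remain. On the migrating carbon, the charge on C6 at the transition state of channel 1, -0.01 e, and that at the transition state of channel 2, -0.02 e, are about the same. On the carbon that it leaves, the charge on C8 at the transition state of channel 1, 0.22 e, is more positive than that at the transition state of channel 2, 0.14 e. Which charge at the transition state goes with the lower barrier?

In this pair the lower barrier in electronic energy at B3LYP-D3/TZVP in the gas phase goes with the less positive charge on C8 at the transition state.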